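How high is the barrier of the step `CC(C)(C)[CH:8]=[N+:5]=[N-:1].COC(=O)C[C:2]#[CH:9]>>COC(=O)C[C:2]1=[CH:9][C@H:8](C(C)(C)C)[N:5]=[N:1]1`, how long are its two forming bonds at the transition state, and where along the path does that transition state stand?

At first sight the forecaster reasoned that the diazo carbon C8 would be the nucleophilic end of the dipole. It reasoned that the terminal alkyne carbon C9 would be the somewhat more electrophilic end of the triple bond. From this pairing it expected the C8-C9 distance to be the shorter of the two at the transition state. The forecaster judged that N1 would be the less nucleophilic terminus. It also expected the alkyl substituent on C2 to keep the N1-C2 distance the longer one. For the barrier, the forecaster reasoned that the tert-butyl group on C8 would cost energy once C8 began to pyramidalise toward C9. The forecaster assumed that the methylene spacer would leave the ester group only a mild inductive effect on the triple bond. It concluded that the barrier would lie a little above that of an unsubstituted diazo compound with an unactivated alkyne. The forecaster reasoned that the step should be strongly exothermic, and that the transition state should therefore come early, with both forming bonds still long.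

The step drawn here, read from left to right, is a 1,3-dipolar cycloaddition of a diazo compound to an alkyne.

Partner A is `CC(C)(C)[CH:8]=[N+:5]=[N-:1]`, which bears N1, N5 and C8, and partner B is `[CH:9]#[C:2]CC(=O)OC`, which bears C2 and C9. As drawn, C8 carries the tert-butyl group and one hydrogen, while C2 carries the methylene group that links the ester group to the triple bond. The new bonds are C8-C9 and N1-C2, and they close a five-membered ring of C2, C9, C8, N5 and N1. In that ring C8-N5 drops to a single bond, and the triple bond C9-C2 ends as a double bond. The path runs in one stage.

The geometry of the saddle point comes first. In the optimised structure the five reacting atoms form a ring, with C8-C9 measuring 2.24 Å at the transition state. The forecast of 2.25 Å for C8-C9 proved 0.01 Å too long, which counts as a hit. The other forming bond shows N1-C2 measuring 2.35 Å. On that distance, the forecast of 2.45 Å for N1-C2 proved 0.10 Å too long, which counts as a hit.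

Now the energies. The setting, unless another is named: electronic energy, ωB97M-V/def2-TZVP//B3LYP-D3(BJ)/def2-SVP, the gas phase, with a barrier measured from the separated molecules. For the whole step the calculation has a reaction energy that comes to -61.6 kcal/mol in electronic energy between the separate, relaxed molecules of the two sides at ωB97M-V/def2-TZVP//B3LYP-D3(BJ)/def2-SVP in the gas phase. In the frontier orbitals of the two separate partners, the gap from the HOMO of partner B to the LUMO of partner A at B3LYP-D3(BJ)/def2-SVP, 6.3 eV, is larger than the gap from the HOMO of partner A to the LUMO of partner B at B3LYP-D3(BJ)/def2-SVP, 5.7 eV. The climb to the saddle point divides into the cost of bending each partner and the attraction between the bent partners. The 16.0 kcal/mol of electronic energy to distort partner A, the 8.5 kcal/mol of electronic energy to distort partner B and the electronic interaction energy of -16.4 kcal/mol between them add up to the barrier of 8.1 kcal/mol in electronic energy above the separated molecules at B3LYP-D3(BJ)/def2-SVP in the gas phase. The barrier itself comes next, across the levels. Level after level on the same structures (the saddle point and the minima on both sides, from B3LYP-D3(BJ)/def2-SVP), the barrier in electronic energy above the separated molecules in the gas phase reads 8.1 kcal/mol at B3LYP-D3(BJ)/def2-SVP, 11.7 kcal/mol at M06-2X/6-311+G(d,p), 10.1 kcal/mol at PBE0-D3(BJ)/def2-TZVP, 14.3 kcal/mol at ωB97X-D/def2-TZVP and 11.9 kcal/mol at ωB97M-V/def2-TZVP. The blind forecast of 15.5 kcal/mol for the barrier in electronic energy above the separated molecules at ωB97M-V/def2-TZVP//B3LYP-D3(BJ)/def2-SVP in the gas phase proved 3.6 kcal/mol too high.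

How far along the path does the saddle point stand? Bond orders are Wiberg bond orders in the IAO basis and charges are IAO charges, at B3LYP-D3(BJ)/def2-SVP. The forming bonds carry a C8-C9 bond order of 0.31 at the transition state and an N1-C2 bond order of 0.23. Among the bonds present in the reactants, the same structure has a C8-N5 bond order of 1.32, a C9-C2 bond order of 2.57 and an N5-N1 bond order of 2.27. Charge has also moved between the partners: partner A has given up 0.11 e of charge at the transition state, and partner B has taken up 0.11 e of charge at the transition state. Measured against the whole path, C8-C9 has made 30% of its change in bond order at the transition state, and N1-C2 has made 22% of its change in bond order. On average the two forming bonds stand at 26% of their change in bond order. The blind forecast that the transition state would be early holds: the transition state is early.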